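`Cl[C:1]#[N+:8][O-:6].O=C1C=CC(=O)[CH:5]=[C:7]1Br`

On seeing the two structures, the forecaster thought of a cycloaddition in which the three-atom unit C1, N8, O6 adds across the ring double bond between C5 and C7. To fix the names, partner A is `[O-:6][N+:8]#[C:1]Cl`, which bears C1, O6 and N8, and partner B is `O=C1C=CC(=O)[C:7](Br)=[CH:5]1`, which bears C5 and C7. As drawn, C7 carries the bromine and C5 a hydrogen, and each of them sits next to a carbonyl group of the six-membered ring. C1 carries the chlorine. C1-C7 forms and O6-C5 forms, so a new five-membered ring closes onto the old one.

The forecaster reasoned that the double bond of partner B would be strongly electron poor, since both of its carbons stand between carbonyl groups and the bromine should pull further. It expected such a double bond to take up partner A readily, and it guessed that the chlorine would leave partner A compact and reactive. The forecaster concluded that the climb should stay in the range of activated cycloadditions. For the geometry, the forecaster mistook the carbon end of partner A for the more nucleophilic one, which in a nitrile oxide is the oxygen, and argued from this that the carbon-carbon contact would be the tighter of the two. The bromine was expected to stretch that contact somewhat, but the forecaster thought the preference would remain. Both contacts were expected to stand clearly above their final bond lengths, with the quinone ring still largely intact, and the forecaster inferred that the saddle point would come early on an energy-releasing path.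

Now to the computed saddle point, where the reacting atoms form a ring of five atoms and the optimised structure has C1-C7 at 2.21 Å at the transition state. For this carbon-carbon contact, the forecast of 2.20 Å for C1-C7 is 0.01 Å shorter than the calculated value and counts as a hit. The other contact appears with O6-C5 at 2.25 Å. The forecast of 2.32 Å for O6-C5 is 0.07 Å longer than the calculated value and counts as a hit. At the far end the calculation finds C1-C7 at 1.51 Å at the product end of the path and O6-C5 at 1.44 Å.

How far have the bonds come at the top? A word on definitions: the charges are IAO charges and the bond orders are of Wiberg's kind, in the IAO basis, at B3LYP-D3(BJ)/def2-SVP. By that count, the two forming bonds have made 27% of their change in bond order on average at the transition state. On the place of the saddle point along the path, the blind forecast that the transition state would be early holds: the transition state is early.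

What remains is the height of the climb. Here energies are given in electronic energy at ωB97M-V/def2-TZVP//B3LYP-D3(BJ)/def2-SVP in the gas phase, unless something else is named, and a barrier is counted from the separated molecules. The answer depends on the method: with the saddle point and the minima on both sides kept as optimised at B3LYP-D3(BJ)/def2-SVP, the barrier in electronic energy above the separated molecules in the gas phase comes to 3.4 kcal/mol at B3LYP-D3(BJ)/def2-SVP, 7.7 kcal/mol at M06-2X/6-31G(d), 3.7 kcal/mol at PBE0-D3(BJ)/def2-SVP, 12.2 kcal/mol at ωB97X-D/def2-TZVP and 8.2 kcal/mol at ωB97M-V/def2-TZVP. The blind forecast of 12.0 kcal/mol for the barrier in electronic energy above the separated molecules at ωB97M-V/def2-TZVP//B3LYP-D3(BJ)/def2-SVP in the gas phase lies 3.8 kcal/mol over the calculated value.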